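In `CC[C:9](/[CH:3]=[N:5]/c1cccc(C#N)c1)=[N+:7]=[N-:6]>>CC[c:9]1[cH:3][n:5](-c2cccc(C#N)c2)[n:6][n:7]1`, one bond has to be made, N5-N6, and none has to be broken. On the left side, C9 carries the ethyl group and is joined to C3. C3 bears one hydrogen and is double-bonded to N5, which bears the benzene ring with the cyano group. N7 stands between C9 and the terminal N6; N7 carries the formal positive charge and N6 the formal negative one. The open chain therefore has N6 at one end and N5 at the other, and the new bond joins these two atoms, so a ring closes. The product `CC[c:9]1[cH:3][n:5](-c2cccc(C#N)c2)[n:6][n:7]1` is a five-membered ring of C9, C3, N5, N6 and N7, with no formal charges; C3 keeps its hydrogen, C9 keeps the ethyl group, and N5 keeps the benzene ring. The step drawn here, read from left to right, is a ring closure of an alpha-diazoimine to a 1,2,3-triazole.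

The saddle point of this closure and the minima on both sides were optimised at B3LYP-D3(BJ)/def2-SVP in gas phase. Every other level in this text is a single point on those same structures, and each value below carries the name of its level. The level is B3LYP-D3(BJ)/def2-SVP in the gas phase, the energies are given in electronic energy and a barrier is counted from the minimum at the reactant end of the path, unless something else is named. How high is the barrier on the way to the ring, and how far does its value depend on the level? What does the reaction energy amount to at each level?

The shifts come in this order: the basis set is exchanged, then the functional. Going from B3LYP-D3(BJ)/def2-SVP to B3LYP-D3(BJ)/6-31G(d)//B3LYP-D3(BJ)/def2-SVP, in electronic energy in the gas phase, moves the barrier, counted from the minimum at the reactant end of the path, by 0.3 kcal/mol: the two values count as about the same. The second single point exchanges the functional and keeps the basis set of the geometry's own level. Going from B3LYP-D3(BJ)/def2-SVP to ωB97X-D/def2-SVP//B3LYP-D3(BJ)/def2-SVP, in electronic energy in the gas phase, raises the barrier, counted from the minimum at the reactant end of the path, by 1.4 kcal/mol. With the shifts stated, the barriers themselves remain. Level after level on the same structures (the saddle point and the minima on both sides, from B3LYP-D3(BJ)/def2-SVP), the barrier in electronic energy above the minimum at the reactant end of the path in the gas phase reads 7.3 kcal/mol at B3LYP-D3(BJ)/def2-SVP, 7.0 kcal/mol at B3LYP-D3(BJ)/6-31G(d) and 8.7 kcal/mol at ωB97X-D/def2-SVP.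

The two minima also define the energy of the whole step, from the open chain to the ring. For this closure the calculation finds a -18.9 kcal/mol reaction energy between the minima at the two ends of the path, in electronic energy at B3LYP-D3(BJ)/def2-SVP in the gas phase. Next comes a -19.3 kcal/mol reaction energy between the minima at the two ends of the path, in electronic energy at B3LYP-D3(BJ)/6-31G(d)//B3LYP-D3(BJ)/def2-SVP in the gas phase. The third value is a -24.7 kcal/mol reaction energy between the minima at the two ends of the path, in electronic energy at ωB97X-D/def2-SVP//B3LYP-D3(BJ)/def2-SVP in the gas phase.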